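Let us put the reaction on the board and look at it together: `[C@]1(O)(Cn2c[n:2]ccc2=O)O[C@@H]2[C@H](C1)NCCC2.[Cl:9][CH2:7]C(=O)NC>>O=C(NC)[CH2:7][n+:2]1cn(c(=O)cc1)C[C@]1(C[C@@H]2NCCC[C@@H]2O1)O.[Cl-:9]`.

The forecaster thought that two neutral partners would become a cation and a chloride anion, and it reasoned that this separation of charge should cost energy.

As drawn, the step is an SN2 attack on an alkyl halide by a pyridine-type nitrogen.

We read the drawing slowly. The substrate carries a six-membered ring with a carbonyl group and two nitrogens, and N2 is the ring nitrogen with no substituent. The other ring nitrogen bears a methylene link to a bicyclic part with a hydroxyl group and a secondary amine. In the chloroacetamide, C7 stands between Cl9 and the amide carbonyl carbon. One bond forms, N2-C7, and one breaks, C7-Cl9. In the product N2 carries a formal positive charge, and Cl9 is a chloride anion.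

The forecaster expected N2 to attack C7 from the back with its in-plane lone pair. The forecaster judged N2 a weak nucleophile, since it expected the carbonyl group and the neighbouring amide-like nitrogen to drain the ring. It argued that this weakness should raise the barrier. The forecaster expected the carbonyl next to C7 to activate the electrophile against that. The forecaster thought the amide hydrogen of the chloroacetamide might bend toward the departing chloride and hold it. The forecaster concluded that the barrier should come out below that of a plain alkyl chloride with a neutral nitrogen. The forecaster pictured C7-Cl9 stretched beyond its normal length at the transition state. It expected N2-C7 to be longer there than in the product.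

Now we turn to the calculation.

The neural network potential OrbMol v2 produced structures and energies.

The scale is gas-phase electronic energy, from the complex of both partners, save where noted.

How high is the climb? The computation returns a barrier of 34.2 kcal/mol. The blind forecast of 26.0 kcal/mol for the barrier was 8.2 kcal/mol too low. The path started from one initial conformer.

GFN2-xTB yielded charges and Wiberg bond orders.

What does the saddle point look like? We find an N2-C7 bond order of 0.39 at the saddle and a C7-Cl9 bond order of 0.47. Between the two partners, the substrate has given up charge at the transition state, and the chloroacetamide has taken up charge at the saddle point.

On the chlorine side of C7 we compare C7-Cl9 at 1.79 Å at the reactant end with C7-Cl9 at 2.37 Å at the transition state. The guess of 2.35 Å for C7-Cl9 lay 0.02 Å too short.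

On the nitrogen side we set N2-C7 at 1.47 Å in the path's last minimum beside N2-C7 of length 1.93 Å in the transition state. The guess of 1.97 Å for N2-C7 proved 0.04 Å too long. The potential was fitted to ωB97M-V in def2-TZVPD.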